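What does this nitrone do with this imine, and what should I allow for when I read a barrier for a step of this kind?

Start with the groups at the reacting atoms, as drawn in `CC[N+:7](=[CH2:1])[O-:8].CS(=O)(=O)/[N:3]=[CH:4]/C>>CC[N:7]1[CH2:1][C@@H:4](C)[N:3](S(C)(=O)=O)[O:8]1`: an ethyl group on N7, a methyl group on C4, a methylsulfonyl group on N3.

As drawn, from left to right, this step is a 1,3-dipolar cycloaddition of a nitrone to an imine.

This way round is one of two ways in which these two partners could add; calculation alone does not settle which way such partners take in an experiment.

In the nitrone, N7 also bears a formal positive charge, with a double bond to the methylene end C1 and a single bond to O8, which has a formal negative charge. In the imine, C4 holds one hydrogen and a double bond to N3, drawn as the E isomer. Two bonds form: C1-C4 joins the methylene end to the imine carbon, and O8-N3 joins the oxygen to the imine nitrogen. C1-N7 drops to a single bond, and C4-N3 drops to a single bond. The saddle point is endo, and the reacting atoms form a ring of five atoms there. The new ring of the product holds N7, C1, C4, N3 and O8, and both formal charges are gone; C4 is now a stereocentre, and N3 bears O8 beside its methylsulfonyl group.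

Electronic energies in the gas phase, barriers from the separated molecules; both levels on geometries from B3LYP-D3(BJ)/def2-SVP. From B3LYP-D3(BJ)/def2-SVP to ωB97M-V/def2-TZVP this step's barrier goes from 5.2 kcal/mol to 13.5 kcal/mol: by +8.3 kcal/mol. In its class the 65 steps computed alike have a median move of +3.3 kcal/mol; eight of ten moves range from +2.1 kcal/mol to +4.5 kcal/mol: this step lies over the upper end of that span. For a next step of this class computed alike, add the class's median to its barrier at B3LYP-D3(BJ)/def2-SVP and allow 1.2 kcal/mol either way for the barrier at ωB97M-V/def2-TZVP: in eight of ten cases or more a counted step stayed within the allowance. With nothing added this step's barriers at B3LYP-D3(BJ)/def2-SVP and at ωB97M-V/def2-TZVP lie 8.3 kcal/mol apart; adding the median gives 8.5 kcal/mol and leaves 5.0 kcal/mol: outside the allowance. None of the 65 steps counted is this step.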